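Student: If somebody sees only the drawn structures of this rearrangement, how close can a forecast of its saddle point come?

Let us begin with what the forecaster could see. It had the reactant `CCO[C@H:6]([CH:5]=[CH2:7])[O:9][C:2](C)=[CH2:4]` and the product `CCO/[CH:6]=[CH:5]\[CH2:7][CH2:4][C:2](C)=[O:9]`, the list of bonds that change, the method, the medium and the boat shape of the ring of six reacting atoms. It saw no energy, no length and no bond order from the calculation.

The drawings themselves say a good deal. C6 carries an ethoxy group, the vinyl group made of C5 and C7, and the oxygen O9. O9 leads on to C2, which bears a methyl group and the methylene end C4. On the way to the product, C4-C7 forms and O9-C6 breaks. C2-O9 rises to a double bond, and C6-C5 rises to a double bond as well. C4-C2 drops to a single bond, and C5-C7 drops to a single bond. The six atoms C6, C5, C7, C4, C2 and O9 close the ring in which all of this takes place.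

From there the forecaster reasoned as follows. The ethoxy group on C6 was expected to support positive character on that carbon as its bond to oxygen stretches. The forecaster concluded that the breaking bond would be stretched a good way at the saddle point while the new carbon-carbon bond would still be rather long. The same group should also bring the barrier down, in the forecaster's view, and the methyl group on C2 was expected to help somewhat. Against this, the forecaster argued that the boat shape would cost energy against a chair. The forecaster thought that trading a carbon-carbon double bond for a carbonyl group should release energy and push the saddle point toward the reactant side. Weighing that pull against the stretched breaking bond, the forecaster judged that the transition state would be central on balance.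

Now to the calculation, starting with geometry. The optimised saddle point, marked by a single imaginary frequency of 334i cm-1, has C4-C7 measuring 2.51 Å at the transition state. The forecast of 2.30 Å for C4-C7 is 0.21 Å shorter than the calculated value. The other bond to ask about starts as O9-C6 measuring 1.43 Å at the reactant end of the path. In the saddle-point structure one finds O9-C6 measuring 2.04 Å at the transition state. On this distance, the forecast of 2.10 Å for O9-C6 is 0.06 Å longer than the calculated value and counts as a hit.

The height of the climb comes next, and it needs a convention: energies are given in electronic energy at M06-2X/def2-TZVP//B3LYP-D3(BJ)/def2-SVP in the gas phase, unless something else is named, and a barrier is counted from the minimum at the reactant end of the path. The boat path has a barrier in electronic energy above the minimum at the reactant end of the path at M06-2X/def2-TZVP//B3LYP-D3(BJ)/def2-SVP in the gas phase that comes to 31.6 kcal/mol. The blind forecast of 30.0 kcal/mol for the barrier in electronic energy above the minimum at the reactant end of the path at M06-2X/def2-TZVP//B3LYP-D3(BJ)/def2-SVP in the gas phase lies 1.6 kcal/mol under the calculated value and counts as a hit.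

What remains is where the saddle point lies along the path. A word on definitions: charges are IAO charges and bond orders are Wiberg bond orders in the IAO basis, at B3LYP-D3(BJ)/def2-SVP. By these bond orders, C4-C7 has covered 25% of the way to its product bond order at the transition state, and O9-C6 has covered 66% of the way to its product bond order. On average the two forming and breaking bonds stand at 46% of their change in bond order. As for the position, the blind forecast that the transition state would be central holds: the saddle point is central.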